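The moving part is the bond from a carbonyl carbon to an amide nitrogen, and that nitrogen also holds a hydrogen and an aromatic ring. First comes `[C:3]([NH:2][c:6]1cc2c([n:5]1C)cccc2)(=[O:1])Cn1ccccc1=O`, compound P, with C3-N2 as the axis. On the carbonyl side, C3 holds O1 and a methylene group, and that methylene runs to the ring nitrogen of a pyridone. On the nitrogen side, N2 holds H2 and C6, and C6 belongs to the nitrogen-containing ring of an indole, bonded to N5, which holds a methyl group. Second comes `C[C:11](=[O:10])[NH:8][c:9]1c(cc2c(n1)nc(C)nc2C)-c1ccccc1C`, compound Q, with C11-N8 as the axis. Here C11 holds O10 and just a methyl group. N8 holds H8 and C9, and C9 sits in a pyridine ring fused to a pyrimidine ring that holds a pair of methyl groups. C9 has a ring nitrogen on one flank and, on the other, a ring carbon holding a methylphenyl group.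

In each the step is a rotation around the carbon-nitrogen bond of an N-aryl amide. Alike at the axis: a carbonyl oxygen, an amide hydrogen and an aromatic carbon on the nitrogen. Different at the axis: the carbonyl carbon carries a pyridone arm in compound P and a methyl group in compound Q, and the aromatic carbon belongs to an indole in one and a pyridine ring in the other. The neural network potential OrbMol v2 yielded the coordinates and energies.

Start with compound P and follow its atoms around the axis. C6 and H2 of compound P trade places: C6 is on the side of O1 at the start, H2 at the end. The dihedral angle O1-C3-N2-H2 of compound P goes from about 165° at the start to 63° at the saddle and to about 5° at the end, and the dihedral angle O1-C3-N2-C6 of compound P is about 5° at the start, -64° at the saddle and about 175° at the end. Does the axis bond respond? At the transition state C3-N2 of compound P comes to 1.45 Å; it is 1.36 Å at the start and 1.37 Å at the end. At the saddle point C3-O1 of compound P comes to 1.20 Å; it is 1.21 Å at the start and 1.21 Å at the end. What does the nitrogen do? At the start the total of the bond angles around N2 of compound P is 358°, at the transition state about 335°, at the end 359°. At the saddle point both groups on N2 of compound P lean toward O1, one on each face of the carbonyl plane. And the indole? The twist about C6-N2 (zero when flat) of compound P moves from about 65° through about 85° at the saddle to about 90°.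

Now compound Q, atom by atom in the same way. At the start H8 of compound Q stands on the side of O10, and at the end C9 does. At the transition state C11-N8 of compound Q comes to 1.45 Å; it is 1.40 Å at the start and 1.39 Å at the end. N8-C9 of compound Q turns as well on the way.

Which axis should cost more to turn, the one with the pyridone arm and indole, or the one with the methyl group and fused rings? Numbers mean gas-phase electronic energy, measured from the starting form. The ledger gives a saddle point 17.7 kcal/mol above the start for compound P and an 11.9 kcal/mol barrier for compound Q. Each barrier comes from one starting conformer only. The end of compound P lies 2.6 kcal/mol above the start, with a barrier of 15.1 kcal/mol for the way back of compound P. The end of compound Q lies 5.8 kcal/mol above the start. The barrier of compound P is 5.8 kcal/mol higher than that of compound Q. The drawings also hold the pyridone ring, the methylphenyl group and the methyl groups on the pyrimidine ring, all some bonds away from the axis. These molecules differ in more than the groups beside the axis. Read each molecule here as one path. One transition state was computed for each molecule, and more may exist. Every number above comes from that same calculation. OrbMol v2 approximates ωB97M-V/def2-TZVPD.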